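The forecaster thought of a ring on seeing this step: `C=CC[N:5]=[N+:6]=[N-:1].C/[CH:4]=[CH:3]/[N+](=O)[O-]>>C=CC[N:5]1[N:6]=[N:1][C@@H:4](C)[C@@H:3]1[N+](=O)[O-]`.

As drawn, from left to right, this step is a 1,3-dipolar cycloaddition of an azide to an alkene.

Partner A is `C=CC[N:5]=[N+:6]=[N-:1]`, which bears N1, N5 and N6, and partner B is `C/[CH:4]=[CH:3]/[N+](=O)[O-]`, which bears C3 and C4. Two bonds form, N5-C3 and N1-C4, and a five-membered ring closes. C3 keeps the nitro group, C4 keeps the methyl group and N5 keeps the allyl group. In the drawing, C3-C4 drops to a single bond, and N5-N6 drops to a single bond.

What should the forming bonds look like? The forecaster reasoned that the nitro group should draw electron density out of the double bond. The forecaster judged C4 to be the electrophilic end of the alkene, and it mistook N1 for the nucleophilic end of the azide, which is in fact the substituted nitrogen, N5. It expected a clear difference between the two forming bonds at the transition state, with N1-C4 short and N5-C3 still long.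

What should the transition state look like as a whole? The forecaster pictured both bonds partly formed, and it expected a transition state that would be central overall.

How high should the barrier be? The forecaster reasoned that a simple alkyl azide and an alkene short of electrons should meet across a moderate frontier-orbital gap. The forecaster inferred its barrier above the complex of the two partners from that gap.

Does anything lie between the two ends of the path? The path runs in one stage.

What lengths do the forming bonds reach at the top of the path? For scale, the calculation ends with an N5-C3 distance of 1.43 Å at the product end of the path and an N1-C4 distance of 1.48 Å. The optimised saddle point shows an N5-C3 distance of 2.10 Å at the transition state; the forecast of 2.35 Å for N5-C3 turned out 0.25 Å too long. The second forming bond comes in with an N1-C4 distance of 2.05 Å; the forecast of 2.10 Å for N1-C4 turned out 0.05 Å too long, which counts as a hit.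

How far have the bonds come by then? The bond orders are of Wiberg's kind, in the IAO basis, at B3LYP-D3(BJ)/def2-SVP. The bonds of the two partners stand at a bond order of 1.45 for N5-N6 at the transition state, a bond order of 1.44 for C3-C4 and a bond order of 2.04 for N6-N1. The new bonds stand at a bond order of 0.34 for N5-C3 and a bond order of 0.41 for N1-C4. The bond order of N1-C4 at the transition state, 0.41, is larger than that of N5-C3, 0.34. N5-C3 has made 33% of its change in bond order at the transition state, and N1-C4 has made 42% of its change in bond order. The two forming bonds have made 37% of their change in bond order on average, with a synchronicity of 0.88 at the transition state. The blind forecast that the transition state would be central does not hold: the saddle point is early.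

Which pair of frontier orbitals lies closest? Partner A places the HOMO of partner A at -7.1 eV at B3LYP-D3(BJ)/def2-SVP and the LUMO of partner A at -0.8 eV at B3LYP-D3(BJ)/def2-SVP. Partner B places the HOMO of partner B at -8.0 eV at B3LYP-D3(BJ)/def2-SVP and the LUMO of partner B at -2.4 eV at B3LYP-D3(BJ)/def2-SVP. The gap from the HOMO of partner B to the LUMO of partner A at B3LYP-D3(BJ)/def2-SVP, 7.2 eV, is larger than the gap from the HOMO of partner A to the LUMO of partner B at B3LYP-D3(BJ)/def2-SVP, 4.7 eV.

What does it cost each partner to take its shape at the top? Here the level is PBE0-D3(BJ)/def2-TZVP//B3LYP-D3(BJ)/def2-SVP in the gas phase, energies are told in electronic energy and a barrier is measured from the complex of the two partners, save where something else is named. The electronic distortion energy of partner B at B3LYP-D3(BJ)/def2-SVP in the gas phase, 9.4 kcal/mol, is smaller than that of partner A, 24.0 kcal/mol. Against these costs stands an electronic interaction energy of -21.8 kcal/mol between the two distorted partners at the transition state at B3LYP-D3(BJ)/def2-SVP in the gas phase.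

What remains is the energy of the step itself. Over the whole path the calculation gives a -25.6 kcal/mol reaction energy at PBE0-D3(BJ)/def2-TZVP//B3LYP-D3(BJ)/def2-SVP in the gas phase, in electronic energy, between the minima at the two ends of the path. A first figure for the climb is an 11.5 kcal/mol barrier at B3LYP-D3(BJ)/def2-SVP in the gas phase, in electronic energy, above the separated molecules. The calculation's second figure is a 20.3 kcal/mol barrier at PBE0-D3(BJ)/def2-TZVP//B3LYP-D3(BJ)/def2-SVP in the gas phase, in electronic energy, above the complex of the two partners. The blind forecast of 17.0 kcal/mol for the barrier in electronic energy above the complex of the two partners at PBE0-D3(BJ)/def2-TZVP//B3LYP-D3(BJ)/def2-SVP in the gas phase turned out 3.3 kcal/mol too low.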